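In `Cc1cc[c:1]([N:6]=[N+:7]=[N-:9])[n:5]c1>>Cc1cc[c:1]2[n:6][n:7][n:9][n:5]2c1`, the reactant is a pyridine ring that carries an azide group on C1, with the ring nitrogen N5 directly beside C1. The step drawn here, read from left to right, is an azide-tetrazole ring closure. The azide chain runs from C1 through N6 and N7 to the terminal N9: N6 is singly bonded to C1 and doubly bonded to N7, N7 bears the formal positive charge and N9 the formal negative charge. N5 has two ring neighbours, C1 and a ring carbon bearing hydrogen, and it carries no substituent. The remaining substituent is a methyl group on the ring carbon opposite C1. The new bond is N5-N9, which joins the end of the chain to the ring nitrogen. The product has a new five-membered ring of C1, N6, N7, N9 and N5, fused to the six-membered ring through C1 and N5, and it carries no formal charges. N5 now bears N9 as its third bonded atom, and C1-N6 gains double-bond character. Electronic energies in the gas phase, barriers from the reactant at its lowest located minimum; both levels on geometries from B3LYP-D3(BJ)/def2-SVP. 23.3 kcal/mol at M06-2X/def2-TZVP, 19.9 kcal/mol at ωB97M-V/def2-TZVP: this step's barrier moves by -3.4 kcal/mol between the two. In its class 430 steps are computed alike, median move -3.4 kcal/mol; eight of ten are found in the span from -3.6 kcal/mol to -2.9 kcal/mol: this step lies inside that span. What carries over to a next step computed alike is the barrier at M06-2X/def2-TZVP plus the class's median, with an allowance of 0.5 kcal/mol, as an estimate of the barrier at ωB97M-V/def2-TZVP: the sum lay that near in eight of ten or more of the steps counted. This step itself: 23.3 kcal/mol at M06-2X/def2-TZVP against 19.9 kcal/mol at ωB97M-V/def2-TZVP, 3.4 kcal/mol apart; with the median added 19.9 kcal/mol, 0.0 kcal/mol apart: within the allowance. This step is itself among the 430 steps counted.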